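In `O=C1CC[N+:4](=[CH2:7])[N-:1]1.Fc1c(F)c(F)c([C:8]#[CH:2])c(F)c1F>>O=C1CC[N:4]2[CH2:7][C:8](c3c(F)c(F)c(F)c(F)c3F)=[CH:2][N:1]12`, a carbonyl group sits right next to N1, a methylene end, C7, sits on N4, and a pentafluorophenyl ring sits on C8, while C2 carries one hydrogen. The step drawn here, read from left to right, is a 1,3-dipolar cycloaddition of an azomethine imine to an alkyne. The azomethine imine is built on a five-membered ring that holds both nitrogens, two methylene carbons and the carbonyl carbon. N1 is bonded to N4 and to the carbonyl carbon, and it bears the formal negative charge. N4 bears the formal positive charge and, outside the ring, a double bond to C7, which has two hydrogens. C7, N4 and N1 make a chain of three atoms with C7 and N1 at its ends. The other molecule is a terminal alkyne, with C8 and C2 joined by a triple bond. Two bonds form: C7-C8 joins the methylene end to the alkyne carbon that bears the aryl ring, and N1-C2 joins the negatively charged nitrogen to the terminal alkyne carbon. C7-N4 drops to a single bond, and C8-C2 drops to a double bond. The product has a new five-membered ring of N1, N4, C7, C8 and C2, which shares the nitrogen-nitrogen bond with the ring already present, and it carries no formal charges. In that new ring, C7 is a methylene carbon, C8 bears the aryl ring, and C2 bears its hydrogen. The geometries come from B3LYP-D3(BJ)/def2-SVP; the barriers, electronic energies in the gas phase, count from the separated molecules. From M06-2X/def2-TZVP to ωB97M-V/def2-TZVP this step's barrier goes from 8.7 kcal/mol to 7.5 kcal/mol: by -1.2 kcal/mol. In its class 392 steps are computed alike, median move -1.1 kcal/mol; between -1.6 kcal/mol and -0.5 kcal/mol fall eight of ten moves: this step lies inside that span. What carries over to a next step computed alike is the barrier at M06-2X/def2-TZVP plus the class's median, with an allowance of 0.6 kcal/mol, as an estimate of the barrier at ωB97M-V/def2-TZVP: in eight of ten cases or more a counted step stayed within the allowance. Left as it stands, this step's 8.7 kcal/mol at M06-2X/def2-TZVP lies 1.2 kcal/mol from its barrier at ωB97M-V/def2-TZVP; the sum comes to 7.6 kcal/mol with the median, 0.1 kcal/mol away: within the allowance. This step is one of the 392 steps counted.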